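At the reactant end of the path stands a bridged bicycle, `C[C@H]1[C@H]([N+](=O)[O-])[C@@H:7]2[CH:4]=[N:8][C@H:6]1[N:3]=[N:1]2`. C7 and C6 are its bridgeheads, each carrying one hydrogen, and three bridges of two atoms each join them. In one bridge, N1 and N3 are linked by a double bond. In the second, C4 and N8 are linked by a double bond, with C4 bonded to C7 and N8 bonded to C6. The third bridge consists of two saturated carbons: the one bonded to C7 bears the nitro group, and the one bonded to C6 bears the methyl group. Any two bridges, taken with the bridgeheads, form a six-membered ring. The reaction as drawn is `C[C@H]1[C@H]([N+](=O)[O-])[C@@H:7]2[CH:4]=[N:8][C@H:6]1[N:3]=[N:1]2>>C[C@H]1[C@H]([N+](=O)[O-])[CH:7]=[CH:4][N:8]=[CH:6]1.[N:1]#[N:3]`. The step drawn here, read from left to right, is a retro-Diels-Alder loss of dinitrogen from the bridged adduct of an azine and an alkene or allene. Two bonds break, C7-N1 and N3-C6, and the bridge of N1 and N3 leaves as `[N:1]#[N:3]`, in which N1-N3 rises to a triple bond. The other two bridges stay joined through C7 and C6, so a ring of six atoms remains, `C[C@@H]1[CH:6]=[N:8][CH:4]=[CH:7][C@H]1[N+](=O)[O-]`. In that ring, C7-C4 rises to a double bond, C6-N8 rises to a double bond, and N8-C4 drops to a single bond. The carbons bearing the nitro and methyl groups keep their substituents as drawn. What the drawing leaves open is how the energy runs along the path and how far the bonds have changed at its summit.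

For all that comes next, unless the sentence names something else, read every energy as electronic energy at B3LYP-D3(BJ)/def2-SVP in the gas phase and every barrier as measured from the minimum at the reactant end of the path. The bond orders are of Wiberg's kind, in the IAO basis. The bonds to look at are C7-N1 and N3-C6: 1% of the way along the stretch of the path in which the bonds change, the electronic energy at B3LYP-D3(BJ)/def2-SVP in the gas phase lies 1.4 kcal/mol above the minimum at the reactant end of the path; C7-N1 measures 1.60 Å (bond order 0.86), N3-C6 measures 1.55 Å (0.89). Where does the transition state lie? 25% of the stretch of the path in which the bonds change lies before the transition state. How high is the summit? The calculation gives a barrier that comes to 6.4 kcal/mol above the minimum at the reactant end of the path, in electronic energy at B3LYP-D3(BJ)/def2-SVP in the gas phase. Beside it stands a barrier that comes to 9.7 kcal/mol above the minimum at the reactant end of the path, in electronic energy at ωB97M-V/def2-TZVP//B3LYP-D3(BJ)/def2-SVP in the gas phase. How far have C7-N1 and N3-C6 changed at the transition state? The two breaking bonds have made 37% of their change in bond order at the transition state, on average: by that measure (under 40% early, over 60% late) it is early; where it lies on the way, in per cent of the stretch, is another measure. The path runs in one stage. The next place to look is the pair of atoms N1 and N3 and their links to the ring, C7-N1 and N3-C6: 97% of the way along the stretch of the path in which the bonds change, the electronic energy at B3LYP-D3(BJ)/def2-SVP in the gas phase lies 22.1 kcal/mol below the minimum at the reactant end of the path; C7-N1 measures 2.52 Å (bond order 0.05), N3-C6 measures 2.48 Å (0.06). From the point at 97% of that stretch the energy has 12.7 kcal/mol yet to fall to the minimum at the product end of the path. The step as drawn has a -34.8 kcal/mol reaction energy between the minima at the two ends of the path, in electronic energy at B3LYP-D3(BJ)/def2-SVP in the gas phase.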